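A phenyl ring on oxygen and a dioxolane ring on the thiocarbonyl carbon are the groups at the reacting atoms of `c1cc[c:7]([O:6][C:8](C2OCCO2)=[S:5])cc1>>c1cc[c:7]([S:5][C:8](C2OCCO2)=[O:6])cc1`. As drawn, from left to right, this step is a 1,3 shift of an aryl group from oxygen to sulfur in O-aryl thiono compounds. The reactant is a neutral thiocarbonyl compound. C7 is the phenyl carbon that bears O6, and the ring carries no other substituent. O6 has two neighbours, C7 and C8, with a single bond to each. C8 is doubly bonded to S5, and S5 has no other neighbour. The remaining substituent on C8 is the dioxolane, a five-membered ring of three carbons and two oxygens. It is joined to C8 through the carbon that stands between the two ring oxygens, and that ring carbon carries one hydrogen. In the step, C7-O6 breaks and C7-S5 forms. O6-C8 rises to a double bond and C8-S5 drops to a single bond. The product is a neutral thioester and an isomer of the reactant: O6 is now a carbonyl oxygen on C8, and S5 now bears the phenyl group. The geometries come from B3LYP-D3(BJ)/def2-SVP; the barriers, electronic energies in the gas phase, count from the reactant at its lowest located minimum. Between B3LYP-D3(BJ)/def2-SVP and B3LYP-D3(BJ)/def2-TZVP this step's barrier moves by -2.3 kcal/mol: from 42.9 kcal/mol to 40.6 kcal/mol. In its class 253 steps are computed alike, median move -2.3 kcal/mol; eight of ten of those steps lie between -2.5 kcal/mol and -1.9 kcal/mol: this step lies inside that span. The barrier at B3LYP-D3(BJ)/def2-SVP with the class's median added came within 0.4 kcal/mol of the barrier at B3LYP-D3(BJ)/def2-TZVP in eight of ten or more of these steps: allow for as much on a next step of the class. Before anything is added, this step's two barriers stand 2.3 kcal/mol apart; the median puts the sum at 40.6 kcal/mol, a distance of 0.0 kcal/mol: within the allowance. This step belongs to the 253 steps counted.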